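I start with the drawing: `CC(C)(C)[C:7]1=[CH:1][C:4](=O)[C:6]1(C)C>>CC(C)(C)[C:7]([CH:1]=[C:4]=O)=[C:6](C)C`. The ring on the left has four carbons. C4 carries the carbonyl oxygen. C6, next to it, carries two methyl groups. C7 carries a tert-butyl group, and C1 carries one hydrogen. C4-C6 breaks, and that opens the ring. C1-C7 drops to a single bond. C4-C1 rises to a double bond, and C7-C6 rises to a double bond. As drawn, from left to right, this step is an electrocyclic ring opening of a cyclobutenone to a vinylketene.

Now my questions. How high is the saddle point of this step? And which number do I mean when I say the barrier? One saddle point can carry several. I fix my convention before anything else: here the level is ωB97M-V/def2-TZVP//B3LYP-D3(BJ)/def2-SVP in the gas phase, energies are told in electronic energy and a barrier is measured from the reactant at its lowest located minimum, save where something else is named.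

I begin with the bare number. This step faces a barrier of 33.5 kcal/mol at ωB97M-V/def2-TZVP//B3LYP-D3(BJ)/def2-SVP in the gas phase, in electronic energy, above the reactant at its lowest located minimum.

Now I go through the kinds of energy, one at a time. I add the zero-point term. The step then shows a barrier of 31.7 kcal/mol at ωB97M-V/def2-TZVP//B3LYP-D3(BJ)/def2-SVP in the gas phase, in electronic energy with zero-point energy, above the reactant at its lowest located minimum. Next come the thermal terms. With them I write down a barrier of 31.7 kcal/mol at ωB97M-V/def2-TZVP//B3LYP-D3(BJ)/def2-SVP in the gas phase, in enthalpy, above the reactant at its lowest located minimum.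

The free energy of activation is the Gibbs energy of the saddle point minus that of the starting minimum, at a given temperature and standard state. With every mode kept harmonic, the calculation finds a barrier of 32.2 kcal/mol at ωB97M-V/def2-TZVP//B3LYP-D3(BJ)/def2-SVP in the gas phase, in free energy (harmonic, 1 atm), above the reactant at its lowest located minimum. I change the treatment of the low modes. Now I have a barrier of 31.8 kcal/mol at ωB97M-V/def2-TZVP//B3LYP-D3(BJ)/def2-SVP in the gas phase, in free energy (low modes after Grimme, 1 atm), above the reactant at its lowest located minimum.

The standard state is next. With harmonic modes the step has a barrier of 32.2 kcal/mol at ωB97M-V/def2-TZVP//B3LYP-D3(BJ)/def2-SVP in the gas phase, in free energy (harmonic, 1 M), above the reactant at its lowest located minimum. With the low modes after Grimme it has a barrier of 31.8 kcal/mol at ωB97M-V/def2-TZVP//B3LYP-D3(BJ)/def2-SVP in the gas phase, in free energy (low modes after Grimme, 1 M), above the reactant at its lowest located minimum.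

Where does the count begin? I have one molecule here, with no second partner and no complex to consider. Every barrier so far began at the reactant at its lowest located minimum. The path also has a minimum of its own at its reactant end. Counted from there, the step has a barrier of 33.5 kcal/mol at ωB97M-V/def2-TZVP//B3LYP-D3(BJ)/def2-SVP in the gas phase, in electronic energy, above the minimum at the reactant end of the path.

Where does the step lead? I look at the right side of the drawing, `CC(C)=C(C=C=O)C(C)(C)C`, and the ring is gone. The step has an 8.2 kcal/mol reaction energy at B3LYP-D3(BJ)/def2-SVP in the gas phase, in electronic energy, between the minima at the two ends of the path. It also has a 10.0 kcal/mol reaction energy at ωB97M-V/def2-TZVP//B3LYP-D3(BJ)/def2-SVP in the gas phase, in electronic energy, between the minima at the two ends of the path.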